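I start from the drawing: `CCC[Si-:7](CCC)[S@H+:1]CC>>CCC[SiH:7](CCC)[S:1]CC`. Si7-H1 has to form and S1-H1 has to break. The step drawn here, read from left to right, is a shift of a hydrogen from sulfur to silicon in the Lewis adduct of a silylene with a single thiol molecule, the second half of the insertion into the S-H bond, computed in the gas phase.

What sits on the reacting atoms? Si7 carries two propyl groups and is bonded to S1. S1 carries an ethyl group and H1. In the reactant, Si7 bears a formal negative charge and S1 a formal positive charge. The product is drawn with neither. So H1 has to pass from S1 to Si7, and those two atoms stay bonded to each other.

I have three questions. How long are the two bonds to H1 at the saddle point? Which of them has come further? Where does the charge go?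

I take the lengths now. The breaking bond begins with S1-H1 at 1.35 Å at the reactant end of the path. The saddle point has 1.73 Å for Si7-H1 and 1.58 Å for S1-H1 at the transition state. The product carries Si7-H1 at 1.49 Å at the product end of the path.

Next I need a measure of progress: bond orders are Wiberg bond orders in the IAO basis and charges are IAO charges, at B3LYP-D3(BJ)/def2-SVP. Si7-H1 has covered 53% of the way to its product bond order at the transition state, and S1-H1 has covered 51% of the way to its product bond order. I can answer my second question now: Si7-H1 and S1-H1 are about equally far along at the transition state. I place the saddle point on the path next: this is a central transition state. I also check the shape of the path: the path has a single stage.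

Now the charge. I compare the two heavy atoms at both points. The calculation has Si7 with a charge of 0.23 e at the reactant end of the path and S1 with a charge of 0.17 e. The saddle point carries Si7 with a charge of 0.45 e at the transition state and S1 with a charge of -0.07 e.

How high is the climb, and where does the step end? I fix the convention for energies: unless something else is named, barriers are counted from the reactant at its lowest located minimum and given in enthalpy, in the gas phase, at ωB97M-V/def2-TZVP//B3LYP-D3(BJ)/def2-SVP. The calculation gives a barrier of 12.5 kcal/mol in enthalpy above the reactant at its lowest located minimum at ωB97M-V/def2-TZVP//B3LYP-D3(BJ)/def2-SVP in the gas phase. The step closes with a reaction energy of -54.8 kcal/mol in enthalpy between the reactant and the product, each at its lowest located minimum at ωB97M-V/def2-TZVP//B3LYP-D3(BJ)/def2-SVP in the gas phase.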